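`CC(C)/[CH:6]=[S+:7]/[O-:5].C/[CH:2]=[CH:1]\c1ccoc1>>CC(C)[C@H:6]1[S:7][O:5][C@@H:1](c2ccoc2)[C@H:2]1C`

`CC(C)/[CH:6]=[S+:7]/[O-:5].C/[CH:2]=[CH:1]\C(F)(F)F>>CC(C)[C@H:6]1[S:7][O:5][C@@H:1](C(F)(F)F)[C@H:2]1C`

The pair shown is made of two reactions of a single class: from left to right as drawn, a 1,3-dipolar cycloaddition of a sulfine (a thiocarbonyl oxide) to an alkene each time.

One change separates the two: C1 carries a 3-furyl group in the 3-furyl member and a trifluoromethyl group in the trifluoromethyl member. Left-hand side, in both: two molecules. One is the sulfine, with C6 double-bonded to S7, an isopropyl group on C6, a positive formal charge on S7 and a negative one on O5. The other is the alkene, with C1 double-bonded to C2 and a methyl group on C2. Right-hand side, in both: one uncharged molecule, a ring of five atoms, read round as C6, S7, O5, C1, C2. Two bonds are new on the right: C6-C2 forms and O5-C1 forms. C6-S7 drops to a single bond, and so does C2-C1. The changed group sits directly on C1, an atom whose bonds change, on both sides of each reaction. On the left C1 is an alkene carbon with C2 as its neighbour. On the right it is a ring carbon bonded to O5 and C2.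

Structures are not part of the comparison: reactants and products are those of B3LYP-D3(BJ)/def2-SVP, and so are the harmonic frequencies; right-hand side less left-hand side, taken between the separate, relaxed molecules of the two sides: that is either member's reaction energy; only the kind of energy changes; level and medium stay B3LYP-D3(BJ)/def2-SVP and the gas phase; reaction energies are ranked with their signs, the more negative being the lower, and not ranked at 1.0 kcal/mol or less apart; free energy is meant at 298.15 K, with each molecule as an ideal gas at 1 atm; a product that is one molecule has less free motion than the two reactants had, and only the free energy counts that loss of entropy.

The 3-furyl member's reaction energy in electronic energy amounts to -41.4 kcal/mol, the trifluoromethyl member's to -42.9 kcal/mol: the trifluoromethyl member is lower in reaction energy by 1.5 kcal/mol.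

In free energy the reaction energy of the 3-furyl member is -22.4 kcal/mol and that of the trifluoromethyl member -23.1 kcal/mol: a difference of 0.7 kcal/mol, too close to call.

The difference, the trifluoromethyl member's reaction energy less the 3-furyl member's, is what a formal exchange would cost or give: the trifluoromethyl member's reaction forwards together with the 3-furyl member's backwards.

Between electronic energy and free energy the shifts in reaction energy are +19.0 kcal/mol for the 3-furyl member, +19.8 kcal/mol for the trifluoromethyl member; that takes the difference from -1.5 kcal/mol to -0.7 kcal/mol: a change of 0.8 kcal/mol.

For this class the count runs over 480 pairs, which draw on 376 reactions: a pair's difference changes by a median of 0.5 kcal/mol, against 18.6 kcal/mol for a reaction energy alone, both as sizes; in eight pairs out of ten the change is 1.0 kcal/mol or less; a lower member can be named in electronic energy in 374 pairs: in free energy the same member is lower in 337, the other in none, and the call is too close in 37; that count includes this pair.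

If a further pair from the class is to be judged, the difference in free energy can be put equal to the one in electronic energy, a rule that is off by 1.0 kcal/mol or less eight times out of ten; in 337 of the 374 ranked pairs the lower member stays the same; the 0.5 kcal/mol of a difference compares with 18.6 kcal/mol for a reaction energy on its own: at least double; agreement between the two settings is counted; the accuracy of the harmonic treatment is a separate matter.

This pair: a change of 0.8 kcal/mol in the difference, within the 1.0 kcal/mol that covers eight pairs in ten; in electronic energy the lower reaction energy belongs to the trifluoromethyl member; in free energy the call is too close.

How often such an estimate holds was counted on some computed cases of the class; for further cases it may hold less often.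

Oxidised sulfur needs a larger basis than def2-SVP. On the same geometries the more reliable ωB97M-V/def2-TZVP gives electronic reaction energies of -34.8 kcal/mol for the 3-furyl member and -34.2 kcal/mol for the trifluoromethyl member. By those values the two reaction energies are too close to rank. In free energy, by the same corrections as above, they become -15.8 kcal/mol for the 3-furyl member and -14.4 kcal/mol for the trifluoromethyl member, so there the 3-furyl member has the lower reaction energy.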